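`O=C(c1cccc([C:4]#[N+:2][S-:8])c1)C(F)(F)F.Cl[C:7]#[CH:5]>>O=C(c1cccc(-[c:4]2[n:2][s:8][c:7](Cl)[cH:5]2)c1)C(F)(F)F`

`COCc1cccc([C:4]#[N+:2][S-:8])c1.Cl[C:7]#[CH:5]>>COCc1cccc(-[c:4]2[n:2][s:8][c:7](Cl)[cH:5]2)c1`

Taken from left to right as drawn, each of the two reactions is a 1,3-dipolar cycloaddition of a nitrile sulfide to an alkyne.

The single change between the two structures is the group on the benzene ring: the trifluoroacetyl member carries a trifluoroacetyl group there, joined through its carbonyl carbon, and the methoxymethyl member carries a methoxymethyl group, joined through its methylene carbon. On the left-hand side of each reaction stand two molecules. One is the substituted benzene whose ring carries the nitrile sulfide unit, the chain of C4, N2 and S8, with C4 bonded to the ring, a formal positive charge on N2 and a formal negative charge on S8. The other is the alkyne, with chlorine on C7 and hydrogen on C5. On the right-hand side stands one molecule, in which C4, N2, S8, C7 and C5 make up a five-membered ring. Two bonds form in both reactions: C4-C5 and S8-C7. No bond between two labelled atoms breaks; C4-N2 and C5-C7, each drawn triple on the left-hand side, are ring bonds on the right-hand side, where N2 and S8 carry no formal charge. The changed group stands neither on an atom whose bonds change nor next to one. On both sides it sits on the ring carbon meta to the ring carbon that carries C4, three bonds from C4.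

Reactants and products keep the structures optimised at B3LYP-D3(BJ)/def2-SVP, at whichever level their energy is computed; a reaction energy is, for both members, the difference between the separate, relaxed molecules of the two sides, left-hand side subtracted from right-hand side; what is compared throughout is the electronic reaction energy in the gas phase; lower means more negative or less positive, and a lower member is named only where the two differ by more than 1.0 kcal/mol.

At B3LYP/def2-SVP, -79.1 kcal/mol is computed as the reaction energy of the trifluoroacetyl member, -76.9 kcal/mol as that of the methoxymethyl member, so that the trifluoroacetyl member lies 2.2 kcal/mol lower.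

The trifluoroacetyl member's reaction energy at B3LYP-D3(BJ)/def2-SVP amounts to -86.3 kcal/mol, the methoxymethyl member's to -84.3 kcal/mol, so that the trifluoroacetyl member lies 2.0 kcal/mol lower.

Run the methoxymethyl member's reaction forwards and the trifluoroacetyl member's backwards, on paper: the energy of that exchange is the methoxymethyl member's reaction energy less the trifluoroacetyl member's.

Putting B3LYP-D3(BJ)/def2-SVP in place of B3LYP/def2-SVP shifts the trifluoroacetyl member's reaction energy by -7.2 kcal/mol and the methoxymethyl member's by -7.4 kcal/mol; with its sign, the difference is +2.2 kcal/mol before and +2.0 kcal/mol after the change, 0.2 kcal/mol apart.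

In this class, where 434 pairs of 325 reactions are counted, by size, reaction energies shift by 8.4 kcal/mol in the median and differences change by 0.3 kcal/mol; eight in ten differences change by no more than 0.9 kcal/mol; a lower member can be named at B3LYP/def2-SVP in 262 pairs: at B3LYP-D3(BJ)/def2-SVP the same member is lower in 212, the other in none, and the call is too close in 50; this pair is one of the pairs counted for the class.

In the case of one more pair from this class, the difference at B3LYP/def2-SVP is kept as the estimate at B3LYP-D3(BJ)/def2-SVP, with 0.9 kcal/mol either way covering eight cases out of ten; of the 262 ranked pairs the ranking survives in 212; for a single reaction energy the median shift is 8.4 kcal/mol: at least twice a difference's 0.3 kcal/mol; the counts compare one setting with the other and give no verdict on either level.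

For this pair the rule is off by 0.2 kcal/mol, a miss within the 0.9 kcal/mol that covers eight pairs in ten; the ranking is the same both times: the trifluoroacetyl member lies lower at B3LYP/def2-SVP and at B3LYP-D3(BJ)/def2-SVP.

How often such an estimate holds was counted on some computed cases of the class; for further cases it may hold less often.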